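The forecaster thought at once of a six-membered ring closing between a four-carbon chain and a two-carbon unit. Let us put the structures on the board and name them: partner A is `[CH2:4]=[CH:8][C:1](=[CH2:9])C(F)(F)F`, which bears C1, C4, C8 and C9, and partner B is `O=C1[CH:2]=[CH:3]C(=O)O1`, which bears C2 and C3. As drawn, C4-C2 forms and C9-C3 forms. In the same step C8-C1 rises to a double bond, while C4-C8, C1-C9 and C2-C3 drop to single bonds. The trifluoromethyl group stands on C1, which is joined to C9 on one side and to C8 on the other.

What did somebody who saw only these drawings make of them? The forecaster reasoned that the trifluoromethyl group on C1 would pull electron density out of the four-carbon chain. It reasoned that the pairing with the anhydride should then be less favourable than for a chain bearing no such group. The forecaster expected a further cost from turning the chain into the shape that can close the ring. It also expected a cost in entropy from bringing two molecules together, so the free-energy barrier should stand above the electronic one. On the two new bonds, the forecaster reasoned that the anhydride has two like ends, so that any unevenness would have to come from the other molecule. It expected the end next to the substituted carbon to be pushed apart, so that C9-C3 should be the longer of the two contacts and C4-C2 the shorter. Finally, the forecaster argued that the new bonds would still be long and the double bonds only partly reorganised in a reaction that should release much energy, so the transition state should be early.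

Now we walk through what the calculation has. The reacting atoms form a ring of six atoms at the endo saddle point, which shows a single imaginary frequency of 453i cm-1. We start with the contact of C4, where the optimised structure has a C4-C2 distance of 2.26 Å at the transition state. The forecast of 2.22 Å for C4-C2 came out 0.04 Å too short, which counts as a hit. Next we turn to the contact of C9 and find a C9-C3 distance of 2.26 Å. For this second contact, the forecast of 2.33 Å for C9-C3 came out 0.07 Å too long, which counts as a hit.

How does the motion across the saddle point divide between the two contacts? We read that of the stretching of the two forming bonds in the imaginary mode, C4-C2 makes up 49%, and along the whole way along the path C9-C3 and C4-C2 change together.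

Before we ask how far the bonding has come, a word on the measures: the bond orders are of Wiberg's kind, in the IAO basis and the charges are IAO charges, at B3LYP-D3(BJ)/def2-SVP. With these in hand we see that C4-C2 has made 32% of its change in bond order at the transition state and that C9-C3 has made 33% of its change in bond order. The old double bonds of partner A show a C4-C8 bond order of 1.52 and a C1-C9 bond order of 1.49. Between them we find a C8-C1 bond order of 1.33. As to where on the path this saddle point lies, the blind forecast that the transition state would be early holds: this is an early transition state.

What moves between the two molecules? In the computed charges partner A has given up 0.15 e of charge at the transition state.

That leaves the energies, and here we need a convention: unless something else is named, an energy here is a free energy (low modes after Grimme, 1 atm) at ωB97X-D/def2-TZVP on geometries from B3LYP-D3(BJ)/def2-SVP in the gas phase, and a barrier is counted from the separated molecules. The product side comes with a reaction energy of -30.5 kcal/mol in free energy (low modes after Grimme, 1 atm) between the separate, relaxed molecules of the two sides at ωB97X-D/def2-TZVP//B3LYP-D3(BJ)/def2-SVP in the gas phase. We can also ask what each molecule pays to reach its shape at the saddle point, and there the electronic distortion energy of partner B at B3LYP-D3(BJ)/def2-SVP in the gas phase, 8.5 kcal/mol, is smaller than that of partner A, 17.4 kcal/mol. Against that stands an electronic interaction energy of -19.4 kcal/mol between the two distorted partners at the transition state at B3LYP-D3(BJ)/def2-SVP in the gas phase. For the climb itself we arrive at a 29.7 kcal/mol barrier in free energy (low modes after Grimme, 1 atm) above the separated molecules at ωB97X-D/def2-TZVP//B3LYP-D3(BJ)/def2-SVP in the gas phase. The blind forecast of 24.0 kcal/mol for the barrier in free energy (low modes after Grimme, 1 atm) above the separated molecules at ωB97X-D/def2-TZVP//B3LYP-D3(BJ)/def2-SVP in the gas phase came out 5.7 kcal/mol too low.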